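The forecaster could see the structures and the bonds marked to change. It could see no length, no bond order, no charge and no energy from the calculation. The step as drawn is `CCc1cccc(-[c:3]2[n:8][s:1][c:9](=O)[o:6]2)c1>>CCc1cccc([C:3]#[N+:8][S-:1])c1.O=[C:9]=[O:6]`.

The step drawn here, read from left to right, is a loss of carbon dioxide from a 1,3,4-oxathiazol-2-one to a nitrile sulfide.

What does the drawing alone settle? The ring of the reactant has five atoms. C3 bears the aryl group, which carries an ethyl substituent. N8 joins C3 to S1, and C9 is the carbonyl carbon, bonded to S1 and O6. C3-O6 and S1-C9 break. C3, N8 and S1 remain bonded in a chain on the aryl group, and C9 leaves with O6 and the carbonyl oxygen as carbon dioxide.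

What should the barrier depend on? The forecaster reasoned that the cost of breaking two ring bonds would set the barrier. The new pi bonds should be only partly formed at the top of the climb. It expected the step to need sustained heating.

How far should each breaking bond stretch? The forecaster judged S1-C9 to be the longer and weaker bond of the two, and it expected that bond to be the more stretched at the saddle point. C3-O6 should have some ester-like strength in the reactant, and it should stay a partly bonded contact.

What should the saddle point look like as a whole? Both bonds should be substantially elongated, and the fragments should still be short of their linear geometries. The forecaster concluded that the transition state would be central between reactant and products.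

Now for the optimised structures, and the carbon-oxygen bond of the ring. The calculation has C3-O6 at 1.37 Å at the reactant end of the path and C3-O6 at 2.05 Å at the transition state. The forecast of 1.88 Å for C3-O6 came out 0.17 Å too short.

What of the sulfur-carbon bond? The computed path has S1-C9 at 1.79 Å at the reactant end of the path and S1-C9 at 2.19 Å at the transition state. The forecast of 2.35 Å for S1-C9 came out 0.16 Å too long. The forecast that S1-C9 would be the more stretched bond does not hold: C3-O6 has lengthened more.

Lengths are one measure of a bond, and its order is another. The bond orders are of Wiberg's kind, in the IAO basis and the charges are IAO charges, at B3LYP-D3(BJ)/def2-SVP. The two breaking bonds stand at a C3-O6 bond order of 0.27 at the transition state and an S1-C9 bond order of 0.53. Beside them the saddle point has a C3-N8 bond order of 2.22 and a C9-O6 bond order of 1.54.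

Where does that place the saddle point on the path? C3-O6 has made 74% of its change in bond order, and S1-C9 has made 50% of its change in bond order. The two breaking bonds have made 62% of their change in bond order on average, with a synchronicity of 0.80 at the transition state. The blind forecast that the transition state would be central does not hold: the saddle point is late. Along the path C3-O6 changes before S1-C9, and the path has a single stage.

Which atoms carry the change in charge? On O6 the calculation has a charge of -0.30 e on O6 at the reactant end of the path and a charge of -0.44 e on O6 at the transition state. The sulfur atom has a charge of 0.35 e on S1 at the reactant end of the path and a charge of 0.11 e on S1 at the transition state. The carbonyl carbon has a charge of 0.37 e on C9 at the reactant end of the path and a charge of 0.51 e on C9 at the transition state. The ring carbon that bears the aryl group has a charge of 0.32 e on C3 at the reactant end of the path and a charge of 0.30 e on C3 at the transition state.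

What remains is the energy of the step. What follows is electronic energy at ωB97M-V/def2-TZVP on geometries from B3LYP-D3(BJ)/def2-SVP in the gas phase wherever nothing else is named, with each barrier counted from the reactant at its lowest located minimum. The balance between the two sides is a reaction energy of 21.7 kcal/mol in electronic energy between the separate, relaxed molecules of the two sides at ωB97M-V/def2-TZVP//B3LYP-D3(BJ)/def2-SVP in the gas phase.

What does a continuum around the molecule do to the climb? Going from the gas phase to a conductor-like polarizable continuum model of acetonitrile at B3LYP-D3(BJ)/def2-SVP, in electronic energy, lowers the barrier, counted from the reactant at its lowest located minimum, by 1.2 kcal/mol. Going from the gas phase to a conductor-like polarizable continuum model of toluene at B3LYP-D3(BJ)/def2-SVP, in electronic energy, moves the barrier, counted from the reactant at its lowest located minimum, by 0.6 kcal/mol, which counts as about the same.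

How high is the climb across the methods? On the geometries optimised at B3LYP-D3(BJ)/def2-SVP, the saddle point's and those of the minima on both sides, the barrier in electronic energy above the reactant at its lowest located minimum in the gas phase comes to 33.5 kcal/mol at B3LYP-D3(BJ)/def2-SVP, 32.8 kcal/mol at B3LYP-D3(BJ)/def2-TZVP, 40.0 kcal/mol at M06-2X/def2-TZVP, 37.5 kcal/mol at ωB97X-D/6-311+G(d,p) and 41.0 kcal/mol at ωB97M-V/def2-TZVP. The blind forecast of 34.0 kcal/mol for the barrier in electronic energy above the reactant at its lowest located minimum at ωB97M-V/def2-TZVP//B3LYP-D3(BJ)/def2-SVP in the gas phase came out 7.0 kcal/mol too low.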